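Exam question: what is the barrier of the step `C[C:7]#[C:3][CH2:2][O:4][S@:1](=O)Cc1ccccc1>>C[C:7](=[C:3]=[CH2:2])[S:1](=O)(Cc1ccccc1)=[O:4]`, and which number does that word stand for?

On the left, O4 sits between the methylene carbon C2 and the sulfur S1. S1 also carries a doubly bonded oxygen and a benzyl group. C2 is joined to the alkyne carbon C3, and the other alkyne carbon, C7, carries a methyl group. On the right, S1 holds both oxygens, the benzyl group and C7, and C7, C3 and C2 make up an allene chain. The step drawn here, read from left to right, is a [2,3] rearrangement of a propargyl sulfinate to an allenyl sulfone.

Reading the two sides against each other, the C7-S1 bond forms and the C2-O4 bond breaks. C3-C2 rises to a double bond, O4-S1 rises to a double bond, and C7-C3 goes from a triple to a double bond as drawn. At the transition state, S1, O4, C2, C3 and C7 form a ring of five atoms. How high is the saddle point? What becomes of that height when the kind of energy, the level and the medium change? And where does the step lead?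

Unless something else is named, an energy here is an electronic energy at ωB97M-V/def2-TZVP on geometries from B3LYP-D3(BJ)/def2-SVP in the gas phase and a barrier is counted from the minimum at the reactant end of the path. The calculation gives a barrier of 34.4 kcal/mol in electronic energy above the minimum at the reactant end of the path at ωB97M-V/def2-TZVP//B3LYP-D3(BJ)/def2-SVP in the gas phase.

Take the kinds of energy in turn. Zero-point energy brings a barrier of 33.0 kcal/mol in electronic energy with zero-point energy above the minimum at the reactant end of the path at ωB97M-V/def2-TZVP//B3LYP-D3(BJ)/def2-SVP in the gas phase.

The enthalpy of activation is the enthalpy of the saddle point minus that of the starting minimum: the electronic difference plus the zero-point and thermal terms. For this step the computed value is a barrier of 32.6 kcal/mol in enthalpy above the minimum at the reactant end of the path at ωB97M-V/def2-TZVP//B3LYP-D3(BJ)/def2-SVP in the gas phase.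

Free energy comes next, with the harmonic treatment yielding a barrier of 34.8 kcal/mol in free energy (harmonic, 1 atm) above the minimum at the reactant end of the path at ωB97M-V/def2-TZVP//B3LYP-D3(BJ)/def2-SVP in the gas phase. The treatment of the low modes gives a barrier of 33.8 kcal/mol in free energy (low modes after Grimme, 1 atm) above the minimum at the reactant end of the path at ωB97M-V/def2-TZVP//B3LYP-D3(BJ)/def2-SVP in the gas phase. For the other standard state, the low-mode treatment gives a barrier of 33.8 kcal/mol in free energy (low modes after Grimme, 1 M) above the minimum at the reactant end of the path at ωB97M-V/def2-TZVP//B3LYP-D3(BJ)/def2-SVP in the gas phase.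

Now the level, on unchanged geometries: the barrier in electronic energy above the minimum at the reactant end of the path in the gas phase, always with the saddle point and the minima on both sides as optimised at B3LYP-D3(BJ)/def2-SVP, comes to 34.8 kcal/mol at B3LYP-D3(BJ)/def2-SVP, 33.7 kcal/mol at B3LYP/6-31G(d), 38.1 kcal/mol at ωB97X-D/6-311+G(d,p), 40.6 kcal/mol at ωB97X-D/def2-SVP and 34.4 kcal/mol at ωB97M-V/def2-TZVP.

Last come the continuum models. Going from the gas phase to a conductor-like polarizable continuum model of acetonitrile at B3LYP-D3(BJ)/def2-SVP, in electronic energy, lowers the barrier, counted from the minimum at the reactant end of the path, by 1.3 kcal/mol. Going from the gas phase to a conductor-like polarizable continuum model of toluene at B3LYP-D3(BJ)/def2-SVP, in electronic energy, moves the barrier, counted from the minimum at the reactant end of the path, by 0.7 kcal/mol: the two values count as about the same.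

Where does the step lead? The step ends with a reaction energy that comes to -0.5 kcal/mol in electronic energy between the minima at the two ends of the path at B3LYP-D3(BJ)/def2-SVP in the gas phase. The path closes on a reaction energy that comes to -12.2 kcal/mol in electronic energy between the minima at the two ends of the path at ωB97M-V/def2-TZVP//B3LYP-D3(BJ)/def2-SVP in the gas phase.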